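`C[C:2]1=[C:5](F)[CH2:1][C:9](=O)[O:3][CH2:7]1`

What does the group on C5 do to the step that throws carbon dioxide out of this ring?

The fluoro member is `C[C:2]1=[C:5](F)[CH2:1][C:9](=O)[O:3][CH2:7]1`, and the trifluoromethyl member is `C[C:2]1=[C:5](C(F)(F)F)[CH2:1][C:9](=O)[O:3][CH2:7]1`. Each ring holds six atoms. Running round it are C1, C5, C2, C7, O3 and C9. Two bonds break, C1-C9 and C7-O3, and the ring comes apart into a diene and carbon dioxide. C1-C5 and C2-C7 rise to double bonds, C5-C2 drops to a single bond, and O3-C9 rises to a double bond. Fluorine or a trifluoromethyl group stands on C5, and nothing else differs. C5 is next to C1, the atom that loses its bond to C9.

How high is the barrier in each member? The level is ωB97M-V/def2-TZVP//B3LYP-D3(BJ)/def2-SVP in the gas phase and the energies are given in electronic energy, unless something else is named; a barrier is counted from the reactant at its lowest located minimum. From the fluoro member to the trifluoromethyl member the barrier in electronic energy above the reactant at its lowest located minimum at ωB97M-V/def2-TZVP//B3LYP-D3(BJ)/def2-SVP in the gas phase goes up by 6.7 kcal/mol, from 43.4 kcal/mol to 50.1 kcal/mol. Beside it, the barrier in electronic energy above the reactant at its lowest located minimum at B3LYP-D3(BJ)/def2-SVP in the gas phase for the trifluoromethyl member, 43.9 kcal/mol, is higher than that for the fluoro member, 38.5 kcal/mol.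

What do the two transition states look like? Bond orders are Wiberg bond orders in the IAO basis and charges are IAO charges, at B3LYP-D3(BJ)/def2-SVP. The bond beside the group is C1-C9, and its partner in breaking is C7-O3. Which of the two has come further? At the transition state of the fluoro member, C7-O3 is further along than C1-C9, and at the transition state of the trifluoromethyl member, C7-O3 is further along than C1-C9.

How do the members compare in overall progress? The two members are about the same in the mean share of their change in bond order that the two breaking bonds have made, the charge on C7 and the charge on C9, all at the transition state. And where on the path does the saddle point lie? The transition state is central in both members.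

How evenly do the bonds change? In the calculation, the synchronicity at the transition state of the fluoro member, 0.64, is smaller than that at the transition state of the trifluoromethyl member, 0.73.

Where does the step end? On the right stand carbon dioxide and the diene, `C=C(C)C(=C)F` for one member and `C=C(C)C(=C)C(F)(F)F` for the other. The reaction energy in electronic energy between the separate, relaxed molecules of the two sides at ωB97M-V/def2-TZVP//B3LYP-D3(BJ)/def2-SVP in the gas phase for the fluoro member, 0.7 kcal/mol, and that for the trifluoromethyl member, 1.7 kcal/mol, are about the same.

What charge sits on the atoms that give up their bonds? O3 parts from C7, and C1 parts from C9. At O3, the charge on O3 at the transition state of the fluoro member, -0.44 e, is more negative than that at the transition state of the trifluoromethyl member, -0.41 e. At C1, the neighbour of the group, the charge on C1 at the transition state of the trifluoromethyl member, -0.31 e, is more positive than that at the transition state of the fluoro member, -0.35 e.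

Does the charge on C1 go along with the barrier in this pair?

In this pair the lower barrier in electronic energy above the reactant at its lowest located minimum at ωB97M-V/def2-TZVP//B3LYP-D3(BJ)/def2-SVP in the gas phase goes with the more negative charge on C1 at the transition state.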